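`O=[C:7]=[CH:6]F.C[C:5]1=[CH:4]C1`

Which bonds do you have to make and break between C4, C5, C6 and C7 in `O=[C:7]=[CH:6]F.C[C:5]1=[CH:4]C1>>C[C@:5]12C[C@H:4]1[C@H:6](F)[C:7]2=O`? The step drawn here, read from left to right, is a [2+2] cycloaddition of a ketene with an alkene to a cyclobutanone. Two bonds form: C6-C4 and C7-C5. Nothing breaks outright: C6-C7 drops to a single bond, and C5-C4 drops to a single bond. What are you looking at on the left? `O=[C:7]=[CH:6]F` is the ketene, with C7 as its central carbon. Fluorine and a hydrogen sit on C6. `C[C:5]1=[CH:4]C1` is the alkene, a methylcyclopropene. Its ring has three members, one double bond among them. C5 carries the methyl group, and C4 carries a hydrogen. And on the right? You find one molecule, `C[C@:5]12C[C@H:4]1[C@H:6](F)[C:7]2=O`, a bicyclic ketone. A four-membered ring and a three-membered ring share one edge there. That shared edge is C5-C4, and C7 is now the carbonyl carbon of the ketone. The drawing also fixes the configuration at C4, C5 and C6, three stereocentres. Each reaction energy is the difference between the separate, relaxed molecules of the two sides: what the product side has, less what the reactant side has; in this class two molecules become one; everything here is at B3LYP-D3(BJ)/def2-SVP in the gas phase, the geometries and harmonic frequencies too; each species counts as an ideal gas at 1 atm, 298.15 K. The electronic reaction energy of this step, -65.0 kcal/mol, becomes -46.9 kcal/mol in free energy: the correction amounts to +18.1 kcal/mol. +14.5 kcal/mol is the entropy term by itself: two freely moving molecules have become one, which trades translation and rotation for vibration; the remaining +3.6 kcal/mol of the correction comes from zero-point energy and thermal enthalpy. Over all 22,021 computed steps in which two molecules become one, whatever their class, none larger than 28 non-hydrogen atoms, the median correction is +18.1 kcal/mol, four in five from +16.1 kcal/mol to +19.7 kcal/mol; where no class is known, add 18.1 kcal/mol to the electronic reaction energy and keep a margin of 2.0 kcal/mol. That count is mostly of cycloadditions, though, and a whole class of any kind can lie outside its margin, often at about 15 kcal/mol. In this one class 85 steps are counted: median correction +17.1 kcal/mol, four fifths of them between +16.0 kcal/mol and +18.3 kcal/mol; this step lies inside that range. With the class known, add 17.1 kcal/mol to a further step's electronic reaction energy to get the one in free energy, with a margin of 1.2 kcal/mol (how far that range reaches from its median); the margins told here describe the correction's spread, not the reaction energy's accuracy. On this step the rule by the count of molecules gives -46.9 kcal/mol, which is the computed value to the tenth. With the class's median instead, -65.0 kcal/mol plus 17.1 kcal/mol makes -47.9 kcal/mol, 1.0 kcal/mol away from the computed -46.9 kcal/mol, inside the class's margin of 1.2 kcal/mol; the nearer estimate is the coarser one.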